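In `CO[B:4](OC)[CH2:9]/[CH:3]=[CH:5]/Cl.FC[CH:8]=[O:2]>>CO[B:4](OC)[O:2][C@H:8](CF)[C@@H:5](Cl)[CH:3]=[CH2:9]` a chlorine sits on C5, two methoxy groups sit on B4, and a fluoromethyl group sits on C8, the aldehyde carbon. The step drawn here, read from left to right, is an allylboration of an aldehyde.

The boron reagent is an allyl boronic ester: B4 carries the methylene carbon C9, C9 is joined to C3, and C3 is double-bonded to C5, which holds one hydrogen besides the chlorine. Across that double bond the chlorine is drawn trans to C9. The aldehyde is fluoroacetaldehyde, with O2 double-bonded to C8. In the step C5-C8 forms, joining the chlorine-bearing carbon to the aldehyde carbon. B4-O2 forms and C9-B4 breaks, which leaves boron on oxygen in a borate ester. C5-C3 drops to a single bond, C3-C9 rises to a double bond, and O2-C8 drops to a single bond. The product ends in a vinyl group, and C5 and C8 are drawn as neighbouring stereocentres, with the configuration of each specified. At the saddle point the reacting atoms form a ring of six atoms, a boat.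

The zero of every barrier is the separated molecules; every structure stays as optimised in the gas phase; a solvent model changes the energy alone; one level serves throughout, B3LYP-D3(BJ)/def2-SVP, and the energies are electronic. For this step the calculation gives a barrier of 5.3 kcal/mol in the gas phase and of 6.4 kcal/mol in a conductor-like polarizable continuum model of toluene; the shift with the change of medium is +1.1 kcal/mol. Looking at all 56 counted steps of this class, the median shift of the barrier is +0.7 kcal/mol; eight of ten lie between +0.4 kcal/mol and +1.3 kcal/mol; this step is one of the counted; it lies within that span. Turning to a further step of this class, its barrier in the gas phase plus 0.7 kcal/mol stands for the one in the conductor-like model of toluene, the margin being 0.6 kcal/mol, the farthest that the span runs from its median; the margin is on the shift alone, not on how true the continuum model is; more than half of the median shift is margin here (0.6 kcal/mol of 0.7 kcal/mol): the direction carries to a further step, the size much less so. On the present step 5.3 kcal/mol plus 0.7 kcal/mol comes out at 6.0 kcal/mol; the calculation in the conductor-like model of toluene gives 6.4 kcal/mol, and that leaves 0.4 kcal/mol, inside the margin; without the 0.7 kcal/mol of the rule the gap is 1.1 kcal/mol. With the geometries unchanged, a better level, ωB97M-V/def2-TZVP, gives this step a gas-phase barrier of 13.3 kcal/mol.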